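Bonds to sort out in `[H]/N=[CH:5]\[C:1](C)=[CH2:9]>>C[C:1]([CH3:9])=[C:5]=N`: C9-H5 forms, C5-H5 breaks. The steps classed with this one are steps that start from one molecule, taken from a public data set and computed anew; they share one pattern of bonds with it: a carbon-hydrogen bond forms, a carbon-hydrogen bond breaks, a carbon-carbon single bond becomes a double bond and a carbon-carbon double bond becomes a single bond. Membership goes by the changing bonds and by which of them share an atom, not by what else the molecule bears; the largest member has 8 non-hydrogen atoms.

The reactant is a small open-chain imine, with four carbons in a branched skeleton and one nitrogen. C5 is the imine carbon: it carries H5, a double bond to nitrogen and a single bond to C1, and the nitrogen bears one hydrogen of its own. C1 holds a methyl group, the bond to C5 and a double bond to C9. C9 is a methylene end with two hydrogens. H5 sits on C5 in the reactant, and C9 lies two bonds from C5, through C1. At the saddle point the reacting atoms H5, C5, C1 and C9 form a ring of four atoms. Between the carbons, C1-C5 rises to a double bond and C1-C9 drops to a single bond. The product is a ketenimine: C5 now has a double bond to nitrogen and a double bond to C1, and it bears no hydrogen. C1 bears two methyl groups, the new one being C9, with the former H5 as its third hydrogen.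

Measured from the minimum at the reactant end of the path, the two barriers share one level, B3LYP-D3(BJ)/def2-SVP, which also gave geometries and harmonic frequencies; the gas counts as ideal, 1 atm, 298.15 K; in this class one molecule passes through the saddle point. A free energy of activation holds more than the electronic barrier: the changes in zero-point energy and thermal enthalpy, and the entropy change times minus the temperature. This step's barrier goes from 79.0 kcal/mol in electronic energy to 74.3 kcal/mol in free energy: by -4.7 kcal/mol. The entropy term alone comes to -0.1 kcal/mol: a single molecule keeps its translation and nearly all its rotation on the way to the saddle point. 194 steps counted for the class: a median correction of -3.8 kcal/mol, four in five between -4.5 kcal/mol and -2.9 kcal/mol; this step's correction lies under that range. With 3.8 kcal/mol taken off, the electronic barrier met the barrier in free energy within 0.9 kcal/mol in at least four of five counted steps; the same serves for a further step of the class. Here: 79.0 kcal/mol less 3.8 kcal/mol leaves 75.2 kcal/mol, against 74.3 kcal/mol computed: 0.9 kcal/mol apart, inside the margin; the margin is the longer of that range's two sides from the median, so a step beyond the end nearer the median can still lie inside it.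

How often such an estimate holds was counted on some computed cases of the class; for further cases it may hold less often.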